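`C[C:2](C)=[S+:7][O-:3].CN(C)C(=O)C[C:6]#[CH:4]`

Two methyl groups sit on C2 of `C[C:2](C)=[S+:7][O-:3]`, and C2 is double-bonded to S7. S7 carries a formal positive charge and holds O3, which carries a formal negative charge, and these three atoms make up the reacting end of this small molecule. The other molecule, `CN(C)C(=O)C[C:6]#[CH:4]`, is a terminal alkyne. C4 bears a hydrogen and C6 bears a methylene group; next to that methylene stands the carbonyl carbon of a dimethylamide group, whose nitrogen holds two methyl groups. On a scheme, the three atoms C2, S7 and O3 add across the two alkyne carbons C6 and C4. Two bonds form, C2-C6 and O3-C4, and none breaks. In the same step C2-S7 drops to a single bond, and C6-C4 goes from a triple bond to a double bond. New in the product, `CN(C)C(=O)C[C:6]1=[CH:4][O:3][S:7][C:2]1(C)C`, is a ring of five atoms with sulfur and oxygen side by side. In it C2 bears S7 and C6, C4 bears O3, and S7 and O3 carry no formal charge. Of this reaction's class 36 reactions are computed by us and summarised on a card (the numbers of one class's reactions, counted together); each is, as drawn, a 1,3-dipolar cycloaddition of a sulfine (a thiocarbonyl oxide) to an alkyne; without exception they pair a thiocarbonyl S-oxide with a terminal alkyne; where a reaction has more than one path, the card counts the one that bonds the substituted carbon of the alkyne to the carbon end of the dipole. Electronic energies throughout, at ωB97M-V/def2-TZVP//B3LYP-D3(BJ)/def2-SVP in the gas phase; barriers are measured from the separated molecules. Half of the card's barriers lie under 22.4 kcal/mol, half over it; the middle eight tenths reach from 17.3 kcal/mol to 25.4 kcal/mol. The card checks itself: one member is left out and estimated by the median of the rest, and so each in turn; the mean miss is 3.2 kcal/mol, and for 31% of the members the estimate comes within two kcal/mol. The estimate for this reaction is 21.8 kcal/mol: the median of the members beside it. Computed for this reaction itself, the barrier is 24.2 kcal/mol. Held against the range that eight in ten of the card's barriers fill, this barrier lies inside it. The estimate is 2.4 kcal/mol too low; this miss is smaller than the card's mean error, 3.2 kcal/mol. At the saddle point, for C2-C6 eight of ten of the card's reactions have 2.26 Å to 2.40 Å, the card estimates 2.31 Å, and the calculation gives 2.35 Å; for O3-C4 eight of ten of the card's reactions have 1.99 Å to 2.11 Å, the card estimates 2.05 Å, and the calculation gives 2.00 Å.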